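`C[C:3](=O)[OH:6].C/[CH:2]=[N:7]/N`

The bonds C3-N7, O6-C2, C3-O6 and C2-N7 are the ones at stake in `C[C:3](=O)[OH:6].C/[CH:2]=[N:7]/N>>C[C:3](=O)[N:7](N)[CH:2](C)[OH:6]`. A carbon-nitrogen bond forms, a carbon-oxygen bond forms, a carbon-oxygen bond breaks and a carbon-nitrogen double bond becomes a single bond: this step and the other members of its class, steps that start from two molecules, taken from a public data set and computed anew, share this pattern of bonds. For the class it counts which bonds change and which of them share an atom, nothing else in the molecules; no member has more than 10 non-hydrogen atoms. Four atoms take part: C3 and O6 from acetic acid, C2 and N7 from the hydrazone of acetaldehyde. In the acid, C3 is the carboxyl carbon, bearing a methyl group, a carbonyl oxygen and O6, and O6 is the hydroxyl oxygen, with one hydrogen on it. In the hydrazone, C2 bears a methyl group and one hydrogen and is doubly bonded to N7, and N7 bears an amino group. C3-O6 breaks and C3-N7 forms, which gives C3 a nitrogen in place of the hydroxyl oxygen. O6-C2 forms in the same step, and C2-N7 drops to a single bond. At the saddle point the reacting atoms form a ring of four atoms. What is new in the product is an amide nitrogen and a carbon bearing oxygen and nitrogen: N7 now bears the acetyl group, the amino group and C2, and C2 now bears the hydroxyl group, a methyl group and one hydrogen. Barriers from the separated molecules, in electronic energy, in the gas phase, on geometries optimised at B3LYP-D3(BJ)/def2-SVP. At B3LYP/def2-SVP this step's barrier is 52.3 kcal/mol, at B3LYP-D3(BJ)/def2-SVP 46.2 kcal/mol: a move by -6.1 kcal/mol. That move has a median of -5.7 kcal/mol in its class (70 steps computed alike) and runs from -7.2 kcal/mol to -4.4 kcal/mol in eight of ten: this step lies inside that span. For a next step computed alike expect the barrier at B3LYP-D3(BJ)/def2-SVP within 1.5 kcal/mol of its barrier at B3LYP/def2-SVP plus the class's median: the sum lay that near in eight of ten or more of the steps counted. This step's own barriers, 52.3 kcal/mol at B3LYP/def2-SVP and 46.2 kcal/mol at B3LYP-D3(BJ)/def2-SVP, differ by 6.1 kcal/mol; once the median is added the distance is 0.4 kcal/mol (the sum: 46.6 kcal/mol): within the allowance. This step is one of the 70 steps counted.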